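What can be read off the structures before any number is asked for? The reactant is `[H]/[N:7]=[C:2](/C=C)[CH:4](O)[CH2:8][NH2:3]`. C2 carries the imine nitrogen N7 and a vinyl group. Its neighbour C4 bears a hydroxyl group and is joined to the methylene carbon C8, which holds the amine nitrogen N3 with its hydrogen H3. The products are `C=C/[C:2]([NH2:7])=[CH:4]\O` and `[NH:3]=[CH2:8]`. To get there, N7-H3 forms, N3-H3 breaks and C4-C8 breaks. C8-N3 rises to a double bond, C4-C2 rises to a double bond, and C2-N7 drops to a single bond. The reacting atoms N7, C2, C4, C8, N3 and H3 form a ring of six at the transition state.

What would one expect from this alone? The forecaster reasoned that the electrons could flow round this ring in one motion, so that the path should run in a single continuous event. It reasoned that a carbon-carbon single bond would have to be given up with no separation of charge to assist it, so the climb should be costly. The forecaster thought that the transfer of hydrogen between two nitrogen atoms would ease that cost, and that the conjugation in the carbon product would ease it further. The forecaster judged the hydrogen transfer to be cheap, so N7-H3 was expected to change before C4-C8. It reasoned that bond breaking would dominate while the products would be well stabilised, so the transition state should lie about midway.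

Two conventions have to be fixed before anything is checked. For the heights, energies are given in electronic energy at B3LYP-D3(BJ)/def2-SVP in the gas phase, unless something else is named, and a barrier is counted from the minimum at the reactant end of the path. For the bonds, by bond order is meant the Wiberg bond order in the IAO basis, by charge the IAO charge.

Where do the three bonds stand at the reactant end of the stretch? The calculation finds that at 1% of the stretch of the path in which the bonds change the electronic energy at B3LYP-D3(BJ)/def2-SVP in the gas phase is 13.8 kcal/mol above the minimum at the reactant end of the path, with N7-H3 at 2.19 Å (bond order 0.02), N3-H3 at 1.02 Å (0.91), C4-C8 at 1.70 Å (0.85).

The next thing to know is where the top of the path lies and what H3 and the link from C4 to C8 look like there. As to the place, the transition state comes at 64% of the stretch of the path in which the bonds change. Looking at the molecule there, at 64% of the stretch of the path in which the bonds change the electronic energy at B3LYP-D3(BJ)/def2-SVP in the gas phase is 39.4 kcal/mol above the minimum at the reactant end of the path, with N7-H3 at 1.37 Å (bond order 0.38), N3-H3 at 1.23 Å (0.53), C4-C8 at 2.29 Å (0.32).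

How are the three changing bonds placed relative to one another at that point? At the transition state, N7-H3 is less advanced than C4-C8. Between the two bonds to hydrogen, N3-H3 and N7-H3 are about equally far along at the transition state.

That speaks of one point only; what of the whole path? Now the sequence: the blind forecast that N7-H3 would change before C4-C8 along the path has the numbers leaning against it: they put C4-C8 ahead, though not by enough on every measure for a firm call.

On the position of the saddle point, the forecast that the transition state would be central holds: judged by how far the bond changes have come, the transition state is central. The forecast that the path would run in one stage holds: the path has a single stage.

How high is the climb, then? The path's own top amounts to a 39.4 kcal/mol barrier in electronic energy above the minimum at the reactant end of the path at B3LYP-D3(BJ)/def2-SVP in the gas phase. On the same geometries a second method yields a 49.3 kcal/mol barrier in electronic energy above the minimum at the reactant end of the path at ωB97M-V/def2-TZVP//B3LYP-D3(BJ)/def2-SVP in the gas phase. Concerning the height, the blind forecast of 39.0 kcal/mol for the barrier in electronic energy above the minimum at the reactant end of the path at B3LYP-D3(BJ)/def2-SVP in the gas phase was 0.4 kcal/mol too low, which counts as a hit.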